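Note to self on the swap step `C[NH:6][C@H:4](N)[C@@H:7](C)[O:5]O>>C[NH:6][C@@H:7](C)[C@H:4](N)[O:5]O`. What the forecaster could see: the two drawn structures, the list of changing bonds, and the method and medium that would be used. What it could not see: any energy, any length, any bond order from the calculation.

The structures first. In `C[NH:6][C@H:4](N)[C@@H:7](C)[O:5]O` the methylamino nitrogen N6 sits on C4, which also carries a free amino group. The hydroperoxy oxygen O5 sits on the neighbouring carbon C7, which also carries a methyl group. In `C[NH:6][C@@H:7](C)[C@H:4](N)[O:5]O` the two heteroatoms have traded carbons. That means C7-N6 forms, C4-O5 forms, C7-O5 breaks and C4-N6 breaks. The reacting atoms C4, N6, C7 and O5 make a ring of four at the transition state.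

Now the forecast. The forecaster pictured both migrating atoms bridging the two carbons, each partly bonded to both. It reasoned that such an exchange of two sigma-bonded heteroatoms should be costly, since there is no unsaturation that could help the cyclic array. It thought that the lone pairs on the bridging atoms could help somewhat. The forecaster argued that the remaining amino group and the methyl group would ease positive character at the carbons, but it expected the barrier to stay very high all the same. The forecaster judged the two sides to be close in stability, so it expected a transition state sitting midway. At C7 it expected the forming bond to nitrogen to be somewhat longer than the breaking bond to oxygen, because it thought of nitrogen as the larger atom.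

On to the computed geometry, starting at C7. The bond to nitrogen ends as C7-N6 measuring 1.46 Å at the product end of the path, and the saddle point has C7-N6 measuring 1.66 Å at the transition state. For this length, the forecast of 2.05 Å for C7-N6 came out 0.39 Å too long. The bond to oxygen starts as C7-O5 measuring 1.43 Å at the reactant end of the path, and the optimised saddle point shows C7-O5 measuring 2.34 Å at the transition state. The forecast of 1.95 Å for C7-O5 came out 0.39 Å too short. The other two distances, for my own reference: C4-O5 measuring 2.51 Å and C4-N6 measuring 1.61 Å.

Next question: how far along is each bond? A convention before that: the bond orders are of Wiberg's kind, in the IAO basis and the charges are IAO charges, at B3LYP-D3(BJ)/def2-SVP. For the pair at C7, C7-O5 has made 87% of its change in bond order at the transition state, and C7-N6 has made 67% of its change in bond order. For the pair at C4, C4-N6 has made 30% of its change in bond order, and C4-O5 has made 3% of its change in bond order. The calculation also assigns a synchronicity of 0.57 at the transition state. Over all of them, the four forming and breaking bonds have made 47% of their change in bond order on average at the transition state. Where the saddle point lies on the path: the blind forecast that the transition state would be central holds: this is a central transition state.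

The oxygen is worth a look while it is between carbons. The charges show O5 with a charge of -0.23 e at the reactant end of the path and then O5 with a charge of -0.63 e at the transition state.

Finally the energies. Convention: energies are given in electronic energy at ωB97M-V/def2-TZVP//B3LYP-D3(BJ)/def2-SVP in the gas phase, unless something else is named, and a barrier is counted from the minimum at the reactant end of the path. The two ends of the path are separated by a -1.4 kcal/mol reaction energy in electronic energy between the minima at the two ends of the path at ωB97M-V/def2-TZVP//B3LYP-D3(BJ)/def2-SVP in the gas phase. The climb to the saddle point comes out as a barrier of 65.3 kcal/mol in electronic energy above the minimum at the reactant end of the path at ωB97M-V/def2-TZVP//B3LYP-D3(BJ)/def2-SVP in the gas phase. As to that height, the blind forecast of 55.0 kcal/mol for the barrier in electronic energy above the minimum at the reactant end of the path at ωB97M-V/def2-TZVP//B3LYP-D3(BJ)/def2-SVP in the gas phase came out 10.3 kcal/mol too low.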